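Two groups stand right beside the reacting atoms in `CC(=O)[C:2]#[N+:5][O-:8].c1coc([C:7]#[N:3])n1>>CC(=O)[c:2]1[n:5][o:8][c:7](-c2ncco2)[n:3]1`: an acetyl group on one carbon and an oxazole ring on the other. The step drawn here, read from left to right, is a 1,3-dipolar cycloaddition of a nitrile oxide to a nitrile. The nitrile oxide, `CC(=O)[C:2]#[N+:5][O-:8]`, is acetyl nitrile oxide: the carbonyl carbon of the acetyl group is bonded directly to C2, and C2 is joined by a triple bond to N5, which carries a formal positive charge and a single bond to O8, which carries a formal negative charge. The nitrile, `c1coc([C:7]#[N:3])n1`, is a five-membered oxazole ring with a cyano group on the ring carbon that lies between the ring nitrogen and the ring oxygen. C7 is the cyano carbon, bonded to that ring carbon, and N3 is the cyano nitrogen, joined to C7 by a triple bond and bearing no substituent. The three atoms C2, N5 and O8 make up one reacting unit, and C7 and N3 make up the other. Two bonds form: C2-N3 joins the acetyl-bearing carbon of the nitrile oxide to the cyano nitrogen, and O8-C7 joins the oxygen of the nitrile oxide to the cyano carbon. At the saddle point the reacting atoms make up a ring of five atoms. The triple bond C2-N5 drops to a ring bond in the product, and the triple bond N3-C7 drops to a ring bond as well. The formal charges on N5 and O8 are absent there too. That product, `CC(=O)[c:2]1[n:5][o:8][c:7](-c2ncco2)[n:3]1`, holds a new five-membered ring of two carbons, two nitrogens and one oxygen; C2 now bears the acetyl group and C7 the oxazole ring. Electronic energies in the gas phase, barriers from the separated molecules; both levels on geometries from B3LYP-D3(BJ)/def2-SVP. Between B3LYP-D3(BJ)/def2-SVP and B3LYP-D3(BJ)/def2-TZVP this step's barrier moves by +2.7 kcal/mol: from 9.0 kcal/mol to 11.7 kcal/mol. In its class, 56 steps computed alike, the same change comes to +2.6 kcal/mol in the median and to between +1.9 kcal/mol and +3.4 kcal/mol in eight of ten: this step lies inside that span. Add the class's median to a barrier at B3LYP-D3(BJ)/def2-SVP: in eight of ten or more of these steps the sum lay within 0.8 kcal/mol of the barrier at B3LYP-D3(BJ)/def2-TZVP; on a next step of the class allow for as much. On this step itself 9.0 kcal/mol with the median added gives 11.6 kcal/mol, 0.1 kcal/mol from the 11.7 kcal/mol at B3LYP-D3(BJ)/def2-TZVP: within that allowance; with nothing added the two barriers lie 2.7 kcal/mol apart; this step is itself among the 56 steps counted.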